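Question: in the step `CC(=O)c1ccc([C:8]([O:3][CH2:7][C:9]#[CH:1])=[CH2:6])cc1>>CC(=O)c1ccc([C:8](=[O:3])[CH2:6][CH:1]=[C:9]=[CH2:7])cc1`, which bonds change, where on the path does the transition state lie, and how high is the barrier?

Answer: start with the groups as drawn. C8 carries three things: the benzene ring with its para acetyl group, the ether oxygen O3, and a double bond to the terminal methylene carbon C6. O3 leads on to the methylene carbon C7, and C7 is joined to C9, which is triple-bonded to the terminal carbon C1. The chain C6, C8, O3, C7, C9, C1 thus counts six atoms, and the drawn product joins its two ends. Comparing the two sides, C6-C1 forms and O3-C7 breaks, C8-O3 rises to a double bond, C6-C8 drops to a single bond, C7-C9 rises to a double bond, and C9-C1 drops from a triple to a double bond. The ring and the acetyl group are drawn alike on both sides.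

The step drawn here, read from left to right, is a propargyl Claisen-type [3,3]-sigmatropic rearrangement to an allene.

From the structures the forecaster reasoned that the acetyl group on the ring should have little influence on the barrier because it was remote from the reacting bonds. The forecaster expected a barrier in the range typical of sigmatropic shifts of this type. The forecaster argued that the aryl ketone on C8 would favour carbon-carbon bond formation; it concluded that the weak O3-C7 should still change before C6-C1. The forecaster pictured a central transition state and a path in a single stage.

Now the path itself, from the reactant end. Barriers are counted from the minimum at the reactant end of the path; unless something else is named they are given in electronic energy, in the gas phase, at B3LYP-D3(BJ)/def2-SVP. The bond orders are of Wiberg's kind, in the IAO basis.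

At C6-C1 and O3-C7 the calculation finds that 4% into the stretch of the path in which the bonds change, the electronic energy at B3LYP-D3(BJ)/def2-SVP in the gas phase stands at 13.2 kcal/mol above the minimum at the reactant end of the path; C6-C1 is 2.60 Å long (bond order 0.06), O3-C7 is 1.47 Å long (0.88).

Where does the transition state lie? The transition state comes at 39% of the stretch of the path in which the bonds change. The blind forecast that the transition state would be central does not hold: judged by how far the bond changes have come at the transition state, 35% on average (under 40% early, over 60% late), the transition state is early; the per cent of the stretch says where it lies on the way, which is another measure.

How high is the barrier? The calculation gives a barrier in electronic energy above the minimum at the reactant end of the path at ωB97M-V/def2-TZVP//B3LYP-D3(BJ)/def2-SVP in the gas phase that comes to 27.5 kcal/mol. Beside it stands a barrier in electronic energy above the minimum at the reactant end of the path at B3LYP-D3(BJ)/def2-SVP in the gas phase that comes to 22.1 kcal/mol. The blind forecast of 29.0 kcal/mol for the barrier in electronic energy above the minimum at the reactant end of the path at B3LYP-D3(BJ)/def2-SVP in the gas phase was 6.9 kcal/mol too high.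

Returning to C6-C1 and O3-C7, 49% into the stretch of the path in which the bonds change, the electronic energy at B3LYP-D3(BJ)/def2-SVP in the gas phase stands at 20.4 kcal/mol above the minimum at the reactant end of the path; C6-C1 is 1.91 Å long (bond order 0.59), O3-C7 is 1.71 Å long (0.54). The point at 49% of that stretch is not the path's end: its energy stands 49.2 kcal/mol above the minimum at the product end of the path. The step as a whole has a -28.8 kcal/mol reaction energy in electronic energy between the minima at the two ends of the path at B3LYP-D3(BJ)/def2-SVP in the gas phase.

Do C6-C1 and O3-C7 change together or one after the other? The blind forecast that the path would run in one stage holds: along the path the bonds change in one stage. C6-C1 reaches half of its change at 43% of the stretch of the path in which the bonds change; O3-C7 reaches half of its change at 54% of that stretch. On their sequence, the blind forecast that O3-C7 would change before C6-C1 along the path has the numbers leaning against it: they put C6-C1 ahead, though not by enough on every measure for a firm call.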